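How high is the barrier for `O=[N+]([O-])/[CH:2]=[CH:1]/[CH:5]=[CH2:8].FC(F)[CH:7]=[O:4]>>O=[N+]([O-])[C@@H:2]1[CH:1]=[CH:5][CH2:8][C@@H:7](C(F)F)[O:4]1`, and what does its transition state look like?

The forecaster reasoned at first sight that both molecules would be electron-poor. The step drawn here, read from left to right, is a hetero-Diels-Alder reaction of a diene with a heterodienophile. Partner A is `[CH2:8]=[CH:5]/[CH:1]=[CH:2]/[N+](=O)[O-]`, which bears C1, C2, C5 and C8, and partner B is `[O:4]=[CH:7]C(F)F`, which bears O4 and C7.

Let us read the drawing with care before going on. C8 is the methylene end of the diene chain, and C7 is the carbonyl carbon of the aldehyde. C2 carries the nitro group at the other end of the chain, and O4 is the carbonyl oxygen. The bonds C8-C7 and C2-O4 form, and a six-membered ring closes. C5-C1 rises to a double bond, while C8-C5, C1-C2 and C7-O4 each drop to a single bond.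

Now follow the forecaster's argument. It reasoned that the nitro group would pull density out of the diene. It thought that the two fluorines would make C7 strongly electrophilic. The forecaster concluded that the pairing would be mismatched, and that this mismatch should push the barrier up. For the lengths, it reasoned that C8-C7 would carry the main interaction between nucleophile and electrophile. That bond was expected to be the shorter of the two. The forecaster argued that C2-O4 would be weaker at this stage, since the oxygen would be a poor donor and the nitro group would shield C2. It expected that bond to stay long. The forecaster concluded that the saddle point would be central, since one bond would run ahead of the other and the double-bond shift would be partly developed.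

Now for the calculation: what follows is electronic energy at ωB97M-V/def2-TZVP on geometries from B3LYP-D3(BJ)/def2-SVP in the gas phase, with each barrier counted from the separated molecules, wherever nothing else is named. The path runs in one stage, and the saddle point has a single imaginary frequency of 532i cm-1. Begin with the orbitals of the separated partners. The gap from the HOMO of partner B to the LUMO of partner A at B3LYP-D3(BJ)/def2-SVP, 4.9 eV, is smaller than the gap from the HOMO of partner A to the LUMO of partner B at B3LYP-D3(BJ)/def2-SVP, 5.7 eV.

What does the climb cost in distortion? The electronic distortion energy of partner A at B3LYP-D3(BJ)/def2-SVP in the gas phase, 24.8 kcal/mol, is larger than that of partner B, 15.3 kcal/mol. The 24.8 kcal/mol of electronic energy to distort partner A, the 15.3 kcal/mol of electronic energy to distort partner B and the electronic interaction energy of -23.4 kcal/mol between them add up to the barrier of 16.7 kcal/mol in electronic energy above the separated molecules at B3LYP-D3(BJ)/def2-SVP in the gas phase.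

The barrier you asked about comes to a 23.2 kcal/mol barrier above the separated molecules, in electronic energy at ωB97M-V/def2-TZVP//B3LYP-D3(BJ)/def2-SVP in the gas phase. The blind forecast of 28.0 kcal/mol for the barrier in electronic energy above the separated molecules at ωB97M-V/def2-TZVP//B3LYP-D3(BJ)/def2-SVP in the gas phase came out 4.8 kcal/mol too high. The end of the step stands at a reaction energy of -37.4 kcal/mol between the separate, relaxed molecules of the two sides, in electronic energy at ωB97M-V/def2-TZVP//B3LYP-D3(BJ)/def2-SVP in the gas phase.

Next, the geometry of the saddle point. The optimised structure has a C8-C7 distance of 2.04 Å at the transition state. The forecast of 2.02 Å for C8-C7 came out 0.02 Å too short, which counts as a hit. The bond to oxygen comes in at a C2-O4 distance of 2.03 Å. The forecast of 2.32 Å for C2-O4 came out 0.29 Å too long. For scale, the path ends with a C8-C7 distance of 1.52 Å at the product end of the path and a C2-O4 distance of 1.37 Å.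

One more measure remains, and it needs a definition: by bond order is meant the Wiberg bond order in the IAO basis, by charge the IAO charge, at B3LYP-D3(BJ)/def2-SVP. How far have the bonds come? The bond order of C8-C7 at the transition state, 0.47, is larger than that of C2-O4, 0.34. C8-C7 has covered 46% of the way to its product bond order at the transition state, and C2-O4 has covered 33% of the way to its product bond order. Among the bonds that were already there, the saddle point has a C5-C1 bond order of 1.41 and a C7-O4 bond order of 1.45. The calculation assigns the step a synchronicity of 0.82 at the transition state. On average the two forming bonds stand at 39% of their change in bond order at the transition state. The blind forecast that the transition state would be central does not hold: the saddle point is early.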